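Student: What happens to the bonds when this molecule closes its ring, and how high is the barrier?

Tutor: Begin at the reactant end of the path, where the atoms are bonded as on the left of this reaction: `C[C:8](=[O:6])[N-:5][N+:2]#[C:7]c1cccc(F)c1>>C[c:8]1[o:6][c:7](-c2cccc(F)c2)[n:2][n:5]1`. As drawn, from left to right, this step is a ring closure of an N-acyl nitrile imine to a 1,3,4-oxadiazole.

Read the left side atom by atom. C8 carries a methyl group and is doubly bonded to O6. C8 is also bonded to N5, which has the formal negative charge. N5 is bonded to N2, which has the formal positive charge, and N2 is triply bonded to C7. C7 carries the fluorophenyl ring.

Now read the right side. The product has a five-membered ring. Its atoms, in order round the ring, are C8, O6, C7, N2 and N5, and neither formal charge remains. The one new bond joins C7 to O6, so C7-O6 forms and the ring closes. C8-O6 drops to a single bond and N5-C8 gains double-bond character. C7-N2, triple on the left, is a ring bond on the right.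

That leaves three things open: where on the way the transition state lies, how high the barrier is, and how far the bond change has come at that point.

Two conventions are needed for the numbers. In what follows, energies are given in electronic energy at B3LYP-D3(BJ)/def2-SVP in the gas phase, unless something else is named, and a barrier is counted from the minimum at the reactant end of the path. Also, by bond order is meant the Wiberg bond order in the IAO basis, by charge the IAO charge.

Take the two atoms of the new bond, C7 and O6. In the calculation, at 2% of the stretch of the path in which the bonds change the electronic energy at B3LYP-D3(BJ)/def2-SVP in the gas phase is 4.7 kcal/mol above the minimum at the reactant end of the path, with C7-O6 at 2.58 Å (bond order 0.10).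

Where does the transition state lie? The transition state lies at 28% of the stretch of the path in which the bonds change.

How high is the barrier? The calculation gives a barrier in electronic energy above the minimum at the reactant end of the path at B3LYP-D3(BJ)/def2-SVP in the gas phase that comes to 5.9 kcal/mol. Beside it stands a barrier in electronic energy above the minimum at the reactant end of the path at ωB97M-V/def2-TZVP//B3LYP-D3(BJ)/def2-SVP in the gas phase that comes to 4.3 kcal/mol.

How far has the bond change come at the transition state? Judged by how far the bond change has come at the transition state, 16% (under 40% early, over 60% late), the transition state is early; the per cent of the stretch says where it lies on the way, which is another measure.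

As for the course of the change, along the path the bonds change in one stage.

Stay with C7-O6. How far along the stretch does this bond reach the middle of its change? C7-O6 is half changed at 62% of the stretch of the path in which the bonds change.

Look once more at C7 and O6. Next, at 76% of the stretch of the path in which the bonds change the electronic energy at B3LYP-D3(BJ)/def2-SVP in the gas phase is 8.4 kcal/mol below the minimum at the reactant end of the path, with C7-O6 at 1.73 Å (bond order 0.74).

The point at 76% of that stretch is not the path's end: its energy stands 25.3 kcal/mol above the minimum at the product end of the path. The step has a reaction energy in electronic energy between the minima at the two ends of the path at B3LYP-D3(BJ)/def2-SVP in the gas phase that comes to -33.7 kcal/mol. B3LYP-D3(BJ)/def2-SVP puts this step's reaction energy too high: on the same geometries ωB97M-V/def2-TZVP gives -42.7 kcal/mol.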